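I start with the bonds in `CS[C:1](=[S:8])[O:7][c:9]1cccc(-c2ncco2)c1>>CS[C:1]([S:8][c:9]1cccc(-c2ncco2)c1)=[O:7]`: C9-S8 forms and C9-O7 breaks. As drawn, from left to right, this step is a 1,3 shift of an aryl group from oxygen to sulfur in O-aryl thiono compounds. Let me read the structures. C9 belongs to a benzene ring, and a five-membered ring with one nitrogen and one oxygen stands meta to it on that ring. C1 carries O7, S8 and a sulfur bearing a methyl group, on both sides of the arrow. So the aryl group travels from O7 to S8 while both stay on C1. O7-C1 rises to a double bond. C1-S8 drops to a single bond.

Now my questions. How high is the saddle point between these two structures? What happens to that height when I count it in another kind of energy? How far does it move at other levels on the same geometries? Where does the step end?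

I need a convention before any number: energies are given in electronic energy at ωB97M-V/def2-TZVP//B3LYP-D3(BJ)/def2-SVP in the gas phase and a barrier is counted from the reactant at its lowest located minimum, unless something else is named. I commit to a barrier of 41.7 kcal/mol above the reactant at its lowest located minimum, in electronic energy at ωB97M-V/def2-TZVP//B3LYP-D3(BJ)/def2-SVP in the gas phase as my reference.

Now I go through the kinds of energy, one at a time. Zero-point energy is the energy that the vibrations of a molecule keep in their lowest state. With that term included, I write down a barrier of 40.0 kcal/mol above the reactant at its lowest located minimum, in electronic energy with zero-point energy at ωB97M-V/def2-TZVP//B3LYP-D3(BJ)/def2-SVP in the gas phase.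

Enthalpy is my next stop. I note a barrier of 39.9 kcal/mol above the reactant at its lowest located minimum, in enthalpy at ωB97M-V/def2-TZVP//B3LYP-D3(BJ)/def2-SVP in the gas phase.

Free energy comes next, with the harmonic treatment. I record a barrier of 40.9 kcal/mol above the reactant at its lowest located minimum, in free energy (harmonic, 1 atm) at ωB97M-V/def2-TZVP//B3LYP-D3(BJ)/def2-SVP in the gas phase.

Then I switch the treatment of the low modes. That brings me to a barrier of 40.3 kcal/mol above the reactant at its lowest located minimum, in free energy (low modes after Grimme, 1 atm) at ωB97M-V/def2-TZVP//B3LYP-D3(BJ)/def2-SVP in the gas phase.

The standard state is the last item on this road. Now I have a barrier of 40.3 kcal/mol above the reactant at its lowest located minimum, in free energy (low modes after Grimme, 1 M) at ωB97M-V/def2-TZVP//B3LYP-D3(BJ)/def2-SVP in the gas phase.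

That settles the kinds of energy, and I turn to the level of theory. I keep the geometries untouched. Level after level on the same structures (the saddle point and the minima on both sides, from B3LYP-D3(BJ)/def2-SVP), the barrier in electronic energy above the reactant at its lowest located minimum in the gas phase reads 40.4 kcal/mol at B3LYP-D3(BJ)/def2-SVP, 39.5 kcal/mol at B3LYP-D3(BJ)/6-31G(d), 43.6 kcal/mol at M06-2X/6-311+G(d,p), 44.2 kcal/mol at M06-2X/def2-TZVP and 41.7 kcal/mol at ωB97M-V/def2-TZVP. I take one shift on its own. From B3LYP-D3(BJ)/def2-SVP to M06-2X/def2-TZVP//B3LYP-D3(BJ)/def2-SVP the barrier, counted from the reactant at its lowest located minimum, rises by 3.8 kcal/mol; both barriers are in electronic energy in the gas phase.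

I take one last look at the barrier. The barrier, counted from the reactant at its lowest located minimum, moves by 0.4 kcal/mol on the way from the gas phase into the SMD (solvation model based on density) continuum model of toluene, at B3LYP-D3(BJ)/def2-SVP, in electronic energy: the two values count as about the same. Then, the barrier, counted from the reactant at its lowest located minimum, moves by 0.8 kcal/mol on the way from the gas phase into the SMD (solvation model based on density) continuum model of acetonitrile, at B3LYP-D3(BJ)/def2-SVP, in electronic energy: the two values count as about the same.

Now I follow the path to its end. The step has a reaction energy that comes to -13.2 kcal/mol between the minima at the two ends of the path, in electronic energy at B3LYP-D3(BJ)/def2-SVP in the gas phase. It also has a reaction energy that comes to -14.7 kcal/mol between the minima at the two ends of the path, in electronic energy at ωB97M-V/def2-TZVP//B3LYP-D3(BJ)/def2-SVP in the gas phase.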